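`C[CH2:7][OH:3].COC(=O)OC[C:5](C)=[O:2]>>C[CH:7]=[O:3].COC(=O)OC[C@H:5](C)[OH:2]`

`C[CH2:7][OH:3].C[C:5](CC1CCC1)=[O:2]>>C[CH:7]=[O:3].C[C@H:5](CC1CCC1)[OH:2]`

Each of the two reactions drawn here, read from left to right, is an uncatalysed transfer of two hydrogens from an alcohol to a carbonyl group.

Both the methoxycarbonyloxy member and the cyclobutyl member start from ethanol, in which the carbinol carbon C7 bears a methyl group, the hydrogen H7 and the oxygen O3, and O3 bears the hydrogen H3. Both also have a methyl ketone as the carbonyl partner, with the carbonyl carbon C5 and the oxygen O2, and the second substituent on C5 is a methylene carbon. In each reaction two bonds form, H7-C5 and H3-O2, and two break, H7-C7 and O3-H3. C7-O3 rises to a double bond and C5-O2 drops to a single bond. The one group that is changed stands on the methylene carbon. In the methoxycarbonyloxy member it is a methyl carbonate attached through oxygen, and in the cyclobutyl member it is a four-membered carbon ring attached through a ring carbon. The methylene carbon is next to C5, so the changed group sits further off and is bonded to no reacting atom. Each reaction gives acetaldehyde, which contains C7 and O3, and a secondary alcohol, in which C5 carries the former H7 and O2 carries the former H3.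

A barrier means, for both members, the height above the separated molecules; the barriers are told in electronic energy, in the gas phase; two barriers that lie 1.0 kcal/mol or less apart count as too close to call; each structure is the one optimised at B3LYP-D3(BJ)/def2-SVP, whatever the level of its energy.

At B3LYP-D3(BJ)/def2-SVP the barrier is 20.1 kcal/mol for the methoxycarbonyloxy member and 22.2 kcal/mol for the cyclobutyl member: the methoxycarbonyloxy member has the lower one, by 2.1 kcal/mol.

At B3LYP-D3(BJ)/def2-TZVP, the methoxycarbonyloxy member has a barrier of 25.2 kcal/mol and the cyclobutyl member one of 26.9 kcal/mol: the methoxycarbonyloxy member has the lower one, by 1.7 kcal/mol.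

With the change of level the methoxycarbonyloxy member's barrier moves by +5.1 kcal/mol and the cyclobutyl member's by +4.7 kcal/mol: the gap (the cyclobutyl member's barrier less the methoxycarbonyloxy member's) goes from +2.1 kcal/mol to +1.7 kcal/mol and so moves by 0.4 kcal/mol.

For the 250 pairs counted in this class, which 226 reactions make up, a single barrier moves by a median of 5.5 kcal/mol, the gap of a pair by a median of 0.4 kcal/mol, signs left aside; eight of ten gaps keep within 0.8 kcal/mol; the order that is called at B3LYP-D3(BJ)/def2-SVP, in 136 pairs, stands at B3LYP-D3(BJ)/def2-TZVP in 104, is turned round in none and is too close to call in 32; the count holds this pair too.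

Where a further pair of the class comes in, the gap at B3LYP-D3(BJ)/def2-SVP stands for the gap at B3LYP-D3(BJ)/def2-TZVP, give or take 0.8 kcal/mol in eight cases of ten; a single barrier is another matter: its median move, 5.5 kcal/mol, is at least twice the gap's, 0.4 kcal/mol; these numbers leave aside how near either level comes to the truth.

This pair's own move of the gap, 0.4 kcal/mol, lies within the 0.8 kcal/mol of eight in ten; and the order stands: the lower barrier is the methoxycarbonyloxy member's at B3LYP-D3(BJ)/def2-SVP and at B3LYP-D3(BJ)/def2-TZVP.

How often such an estimate holds was counted on some computed cases of the class; for further cases it may hold less often.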